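`C[C:8](=O)[CH:6](C)O[CH:7]=[C:3](C)C`

Bonds to make: C6-C7 and C8-C3; bond to break: C6-C8; the reaction as drawn is `C[C:8](=O)[CH:6](C)O[CH:7]=[C:3](C)C>>C[C:8](=O)[C:3](C)(C)[CH:7]1O[CH:6]1C`. Its class: steps of two public data sets, computed anew, in which bonds between the same elements form, break and change their order in the same pattern. The starting material is an open chain holding two functional groups, a ketone and an enol ether, joined at C6. C8 is the ketone carbon, and it bears its oxygen, a methyl group and C6. C6 carries one hydrogen, one methyl group, C8 and the ether oxygen. That oxygen leads on to C7, an alkene carbon with one hydrogen, and C7 is double-bonded to C3. C3 carries two methyl groups and no hydrogen. The ether oxygen therefore bridges C6 and C7, two carbons with no bond between them in the starting material. The product is an epoxide bearing a ketone side chain. C6-C7 forms and closes a ring of three atoms with the ether oxygen, which stays on both carbons. C6-C8 breaks, which takes the acetyl group off C6, and C8-C3 forms, which puts that same acetyl group on C3. C3-C7 drops to a single bond, and the drawn molecule has no alkene left. C3 is now a quaternary carbon, with the acetyl group, two methyl groups and C7 on it. C6 holds its hydrogen and methyl group, C7 its hydrogen, and the ketone group comes across whole, with no hydrogen changing place anywhere in the step. At the saddle point the reacting atoms C3, C7, C6 and C8 form a ring of four atoms. Counted from the minimum at the reactant end of the path: electronic energies, gas phase, geometries from B3LYP-D3(BJ)/def2-SVP throughout. This step's barrier reads 75.9 kcal/mol at M06-2X/def2-TZVP and 77.0 kcal/mol at ωB97M-V/def2-TZVP, a move by +1.1 kcal/mol. For that change the class's median is +0.8 kcal/mol over 256 steps computed alike; eight of ten lie between -0.4 kcal/mol and +2.1 kcal/mol; this step lies inside that span. Add the class's median to a barrier at M06-2X/def2-TZVP: in eight of ten or more of these steps the sum lay within 1.3 kcal/mol of the barrier at ωB97M-V/def2-TZVP; on a next step of the class allow for as much. For this step the sum is 76.7 kcal/mol and the barrier at ωB97M-V/def2-TZVP 77.0 kcal/mol: 0.3 kcal/mol apart, within the allowance; with nothing added the two barriers lie 1.1 kcal/mol apart; this step is one of the 256 steps counted.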